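In `n1(c(c2cc([c:6]([cH:9]c2cc1)OC)OC)=O)C/C=C/C(=O)NC1CCCCC1.[CH3:2]>>C(/C(=O)NC1CCCCC1)=C\CN1C(C2[C](C=C1)[C@@H:9]([C:6](OC)=C(OC)C=2)[CH3:2])=O`, the bond to be made is C9-C2, and no bond has to break. The step is an addition of a small carbon radical to a carbon of a six-membered aromatic ring. C2 is the carbon of the methyl radical, and C9 is a ring carbon bearing one hydrogen. Its neighbour C6 carries a methoxy group, and a second methoxy group stands on the ring carbon beyond C6. On the other side of C9 lies a ring-fusion carbon, where the product is drawn with its unpaired electron. The side chain on the ring nitrogen, with its cyclohexyl amide, holds no reacting atom. In the product, C9 bears both the hydrogen and the methyl group. C6-C9, an aromatic bond in the reactant, turns into a single bond in the product. Two questions arise from the drawing. How far apart are C9 and C2 in the transition structure? And how much has the ring bond C6-C9 changed there? For this ring bond, the reactant shows C6-C9 measuring 1.37 Å at the reactant end. The transition state has C9-C2 of length 2.19 Å in the transition structure, with C6-C9 at 1.40 Å at the saddle. The product has C9-C2 of length 1.55 Å at the path's product end and C6-C9 measuring 1.50 Å at the product end of the path. What remains open is the height of the barrier and the energy of the product side. In what follows, the measure is gas-phase electronic energy, from the separate molecules. The origin of the geometries and energies is a neural network potential, OrbMol v2. For this addition the computation shows a barrier of 8.5 kcal/mol. The step as a whole has a reaction energy of -17.4 kcal/mol, between the separated, relaxed molecules of the two sides. The barrier is that of a single initial conformer. The potential was built to copy ωB97M-V with def2-TZVPD. The energy of the separated reactants was raised by four tenths of a kcal/mol, a correction fitted to DFT on steps of this kind.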